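`[H]/N=[C:1](\[C:2](N)=[CH:7]/N)[CH:4](C)N`

Notes to self on this step. The ring in which the bonds change has four atoms: C1, C2, C7 and C4. Written out with labels, the reaction is `[H]/N=[C:1](\[C:2](N)=[CH:7]/N)[CH:4](C)N>>C[CH:4](N)[CH:7](N)[C:2](N)=[C:1]=N`.

Reading the reactant `[H]/N=[C:1](\[C:2](N)=[CH:7]/N)[CH:4](C)N`: C1 is the imine carbon. It holds C2 on one side and C4 on the other. C4 is a saturated carbon with a methyl group, an amino group and one hydrogen. C2 carries an amino group and is drawn with a double bond to C7, which has its own amino group and one hydrogen. In the product `C[CH:4](N)[CH:7](N)[C:2](N)=[C:1]=N`, C4 sits on C7, and C1 is bonded only to C2 and to its nitrogen.

The bookkeeping from the drawings: C4-C1 breaks. C4-C7 forms. C1-C2 rises to a double bond. C2-C7 drops to a single bond. In effect the carbon group at C4 changes its partner from one terminus of the three-carbon unit to the other, and the ring of four atoms exists only at the saddle point.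

Questions to put to the calculation. How long are the two bonds to C4 at the saddle point? Which of the two has changed by the greater share? How high is the barrier, and how do the two sides compare?

Geometry comes up front: C4-C7 at the transition state, 2.40 Å, is longer than C4-C1, 2.23 Å.

A note on definitions: bond orders are Wiberg bond orders in the IAO basis and charges are IAO charges, at B3LYP-D3(BJ)/def2-SVP on the data set's geometries. For the bonds to C4 the calculation gives a C4-C7 bond order of 0.30 at the transition state and a C4-C1 bond order of 0.35. In shares of change, C4-C7 stands at 31% of its change in bond order, and C4-C1 stands at 64% of its change in bond order. On the comparison: at the transition state, C4-C1 is further along than C4-C7. For the pair, the two forming and breaking bonds have made 47% of their change in bond order on average at the transition state, and the saddle point is central.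

What about the backbone of the ring? The calculation gives a C1-C2 bond order of 1.54 at the transition state and a C2-C7 bond order of 1.10.

Does C4 carry charge while it sits between its two partners? The calculation puts C4 with a charge of -0.13 e, C1 with a charge of 0.15 e and C7 with a charge of 0.03 e.

Now the energies, with the convention noted once: unless something else is named, an energy here is an electronic energy at B3LYP-D3/TZVP in the gas phase, and a barrier is counted from the reactant as the data set optimised it on its own. The RGD1 data set gives the energies, at B3LYP-D3/TZVP; ours, on the set's geometries, are the bond orders and charges, at B3LYP-D3(BJ)/def2-SVP; the set assigned the saddle point to this reaction with a trained classifier, and it reports no path followed from it at a DFT level. For the forward direction the calculation gives a barrier of 89.1 kcal/mol in electronic energy at B3LYP-D3/TZVP in the gas phase (above the reactant as the data set optimised it on its own). Comparing the two sides, it gives a reaction energy in electronic energy at B3LYP-D3/TZVP in the gas phase (between the molecules of the two sides, each as the data set optimised it on its own) that comes to 19.9 kcal/mol. For the way back it gives a reverse barrier of 69.3 kcal/mol in electronic energy at B3LYP-D3/TZVP in the gas phase (above the product as the data set optimised it on its own).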